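`CCC[C@@H:5]([CH3:9])[Se@@:1](C)=[O:8]`

Look at the reactant and ask what sits around the reacting atoms. On C5 you have a propyl chain and the methyl carbon C9, one of whose hydrogens is H9; on Se1 you have a methyl group and the oxygen O8. Here is the reaction as drawn: `CCC[C@@H:5]([CH3:9])[Se@@:1](C)=[O:8]>>CCC[CH:5]=[CH2:9].C[Se:1][OH:8]`. As drawn, from left to right, this step is a selenoxide syn elimination.

What stands on the left? One molecule, `CCC[C@@H:5]([CH3:9])[Se@@:1](C)=[O:8]`, with C5 and Se1 both drawn as stereocentres. What stands on the right? Two molecules: the alkene `CCC[CH:5]=[CH2:9]` and the selenium compound `C[Se:1][OH:8]`, and neither has a stereocentre. Which bonds are gone? H9-C9 breaks, and C5-Se1 breaks. Which are new? H9-O8 forms, giving a hydroxyl group on selenium. And the carbons left behind? C9-C5 rises to a double bond, at the end of the chain. The selenium-oxygen bond is drawn double on the left and single on the right.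

The geometries, the harmonic frequencies and the energies all come from one level, B3LYP-D3(BJ)/def2-SVP in the gas phase; the class is one in which one molecule becomes two; a reaction energy here is the product side's energy less the reactant side's, taken between the separate, relaxed molecules of the two sides; 298.15 K, every species an ideal gas at 1 atm. In electronic energy the reaction energy is 4.1 kcal/mol, in free energy -10.7 kcal/mol: this step's correction comes to -14.8 kcal/mol. -13.2 kcal/mol is the entropy term by itself: splitting one molecule into two trades vibration for translation and rotation; the rest of the correction, -1.6 kcal/mol, is zero-point energy and thermal enthalpy. Over all 8,144 computed steps in which one molecule becomes two, whatever their class, none larger than 24 non-hydrogen atoms, the median correction is -15.1 kcal/mol, four in five from -17.1 kcal/mol to -13.3 kcal/mol; without a class to go by, the estimate is the electronic reaction energy less 15.1 kcal/mol, give or take 2.0 kcal/mol. That margin comes from the steps counted, most of which lose a small molecule, and does not hold for every class: many steps that split a molecule take off about 18 kcal/mol. Set apart as this class, 106 counted steps show a median correction of -15.1 kcal/mol, with -16.4 kcal/mol to -14.1 kcal/mol for four in five; the step told here stands inside that range. The class's rule gives a further step's reaction energy in free energy as its electronic reaction energy less 15.1 kcal/mol, give or take 1.3 kcal/mol, as far as that range reaches from the median; the margins told here describe the correction's spread, not the reaction energy's accuracy. The coarser rule, worked on this step, gives -11.0 kcal/mol where the calculation has -10.7 kcal/mol: 0.3 kcal/mol apart, inside the coarser rule's margin of 2.0 kcal/mol. With the class's median instead, 4.1 kcal/mol less 15.1 kcal/mol makes -11.0 kcal/mol, 0.3 kcal/mol away from the computed -10.7 kcal/mol, inside the class's margin of 1.3 kcal/mol; on this step neither rule is the closer.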